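At the reactant end of the path stand the two molecules on the left of this scheme: `CCC(=O)[N-:4][N+:6](C)=[CH2:3].CC(=O)[C:9]#[CH:7]>>CCC(=O)[N:4]1[N:6](C)[CH2:3][CH:7]=[C:9]1C(C)=O`. In `CCC(=O)[N-:4][N+:6](C)=[CH2:3]`, N4 bears the formal negative charge and the propanoyl group. N6 bears the formal positive charge and a methyl group, is joined to N4 by a single bond and is double-bonded to the methylene carbon C3. In `CC(=O)[C:9]#[CH:7]`, a triple bond joins C7, which carries the hydrogen, to C9, which carries the acetyl group. At this end C3 and C7 are unbonded, and so are N4 and C9.

As drawn, from left to right, this step is a 1,3-dipolar cycloaddition of an azomethine imine to an alkyne.

The right side of the scheme is `CCC(=O)[N:4]1[N:6](C)[CH2:3][CH:7]=[C:9]1C(C)=O`, with a five-membered ring of N4, N6, C3, C7 and C9. Two bonds form, C3-C7 and N4-C9. C3-N6, double on the left, is single in the ring, and C7-C9, triple on the left, is double in the ring. N4 keeps its propanoyl group and N6 its methyl group, and neither nitrogen atom carries a formal charge in the ring. C3 pairs with C7 and N4 with C9, so the carbon with the acetyl group ends up bonded to the nitrogen with the propanoyl group.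

For the energies along the path, here the level is B3LYP-D3(BJ)/def2-SVP in the gas phase, energies are told in electronic energy and a barrier is measured from the complex of the two partners, save where something else is named. The bond orders are of Wiberg's kind, in the IAO basis.

Where on the path does the transition state lie? 24% of the stretch of the path in which the bonds change lies before the transition state. Look at C3-C7 and N4-C9: once 24% of the stretch of the path in which the bonds change lies behind, the electronic energy at B3LYP-D3(BJ)/def2-SVP in the gas phase has come to 8.2 kcal/mol above the complex of the two partners; C3-C7 measures 2.09 Å (bond order 0.38), N4-C9 measures 2.63 Å (0.14).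

How high is the barrier? The calculation gives a barrier of 8.2 kcal/mol at B3LYP-D3(BJ)/def2-SVP in the gas phase, in electronic energy, above the complex of the two partners. Beside it stands a barrier of 12.5 kcal/mol at ωB97M-V/def2-TZVP//B3LYP-D3(BJ)/def2-SVP in the gas phase, in electronic energy, above the complex of the two partners.

How far have the forming bonds come at the transition state? At the transition state the two forming bonds stand, on average, at 24% of their change in bond order; under 40% counts as early and over 60% as late, so it is early; the per cent of the stretch measures something else, the place on the way.

Which of the two has come further there? At the transition state, C3-C7 is further along than N4-C9.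

Do C3-C7 and N4-C9 change together or one after the other? Along the path C3-C7 changes before N4-C9.

At what place on the way has each of them made half of its change? C3-C7 has made half of its change by 30% of the stretch of the path in which the bonds change, and N4-C9 has made half of its change by 65% of that stretch. In the calculation, the path runs in one stage.

Return to the atoms of the two new bonds, C3 with C7 and N4 with C9: once 75% of the stretch of the path in which the bonds change lies behind, the electronic energy at B3LYP-D3(BJ)/def2-SVP in the gas phase has come to 20.1 kcal/mol below the complex of the two partners; C3-C7 measures 1.55 Å (bond order 0.96), N4-C9 measures 1.84 Å (0.70).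

From the point at 75% of that stretch the energy has 32.0 kcal/mol yet to fall to the minimum at the product end of the path. The step as a whole has a -52.1 kcal/mol reaction energy at B3LYP-D3(BJ)/def2-SVP in the gas phase, in electronic energy, between the minima at the two ends of the path.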